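How high is the barrier of this step, and how much does that number depend on the level of theory?

The bonds to make and break stand in the drawing: `FC(F)c1cccc[n:5]1.C1CC1[C:8](=[O:3])[O:4][OH:9]>>FC(F)c1cccc[n+:5]1[O-:9].C1CC1[C:8]([OH:3])=[O:4]`. Two bonds form, N5-O9 and H9-O3, and two break, O9-H9 and O9-O4. Read the left side atom by atom. `FC(F)c1cccc[n:5]1` is a six-membered ring with N5 as its ring nitrogen and a difluoromethyl group on the carbon beside N5. `C1CC1[C:8](=[O:3])[O:4][OH:9]` carries a three-membered carbon ring on C8; from C8 runs the chain O4, O9, H9, and O3 is doubly bonded to C8. On the right, O9 is bonded to N5 alone, with a formal positive charge on N5 and a formal negative charge on O9, and the former H9 is bonded to O3. At C8 the drawing swaps its double bond: O4-C8 rises to a double bond and C8-O3 drops to a single bond. As drawn, from left to right, this step is an oxidation of a pyridine at nitrogen to its N-oxide by a peracid.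

Now for the energy of that change. The calculation located the saddle point and the minima on both sides by optimising at B3LYP-D3(BJ)/def2-SVP in the gas phase. Every other level named from here on is a single point on those geometries. That leaves three questions open. What does going from the geometries' own level to each other level do to the barrier? How high is the barrier at each level? And what is the reaction energy at each of them? One convention holds from here on: energies are given in electronic energy at B3LYP-D3(BJ)/def2-SVP in the gas phase and a barrier is counted from the separated molecules, unless something else is named.

Take the shifts one level at a time, and begin with the level nearest in name. Set against B3LYP-D3(BJ)/def2-SVP, B3LYP/6-31G(d)//B3LYP-D3(BJ)/def2-SVP raises the barrier, counted from the separated molecules, by 3.7 kcal/mol; both barriers are in electronic energy in the gas phase. Then comes a level of another name. Set against B3LYP-D3(BJ)/def2-SVP, PBE0-D3(BJ)/def2-TZVP//B3LYP-D3(BJ)/def2-SVP raises the barrier, counted from the separated molecules, by 6.8 kcal/mol; both barriers are in electronic energy in the gas phase. The third single point carries a name of its own again. Set against B3LYP-D3(BJ)/def2-SVP, ωB97M-V/def2-TZVP//B3LYP-D3(BJ)/def2-SVP raises the barrier, counted from the separated molecules, by 11.7 kcal/mol; both barriers are in electronic energy in the gas phase.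

With the shifts in hand, the question of height comes next: how high is the barrier at each level? With the saddle point and the minima on both sides kept as optimised at B3LYP-D3(BJ)/def2-SVP, the barrier in electronic energy above the separated molecules in the gas phase comes to 12.8 kcal/mol at B3LYP-D3(BJ)/def2-SVP, 16.5 kcal/mol at B3LYP/6-31G(d), 19.6 kcal/mol at PBE0-D3(BJ)/def2-TZVP and 24.5 kcal/mol at ωB97M-V/def2-TZVP.

Now the two ends of the path. What is the reaction energy at each level? At the geometries' own level the calculation has a reaction energy of -25.1 kcal/mol in electronic energy between the separate, relaxed molecules of the two sides at B3LYP-D3(BJ)/def2-SVP in the gas phase. The first single point gives a reaction energy of -21.2 kcal/mol in electronic energy between the separate, relaxed molecules of the two sides at B3LYP/6-31G(d)//B3LYP-D3(BJ)/def2-SVP in the gas phase. For the second, the figure is a reaction energy of -24.7 kcal/mol in electronic energy between the separate, relaxed molecules of the two sides at PBE0-D3(BJ)/def2-TZVP//B3LYP-D3(BJ)/def2-SVP in the gas phase. The third single point ends the row with a reaction energy of -20.3 kcal/mol in electronic energy between the separate, relaxed molecules of the two sides at ωB97M-V/def2-TZVP//B3LYP-D3(BJ)/def2-SVP in the gas phase.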